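`[BH3-:9][NH3+:8].COc1cccc(/[CH:6]=[N:7]/C)c1>>[BH2:9][NH2:8].COc1cccc([CH2:6][NH:7]C)c1`

`[BH3-:9][NH3+:8].C/[CH:6]=[N:7]/C>>[BH2:9][NH2:8].C[CH2:6][NH:7]C`

Read from left to right, both reactions drawn here are of one class: each is a transfer of two hydrogens from an amine borane to an imine.

Both reactions share the same amine borane, in which N8 is bonded to B9 and each of these two atoms carries three hydrogens, and both imines have a C6-N7 double bond with one hydrogen on C6 and a methyl group on N7. In each reaction the H8-N8 and B9-H9 bonds break, and the H8-N7 and H9-C6 bonds form. H8 passes from nitrogen to nitrogen, H9 passes from boron to carbon, and C6-N7 drops to a single bond. The one group that is changed stands directly on C6, an atom that gains a bond. In the 3-methoxyphenyl member this group is a benzene ring, joined to C6 through one ring carbon and carrying a methoxy group in the meta position, further off from the reacting atoms. In the methyl member it is a methyl group. Each reaction gives aminoborane, in which N8 and B9 remain bonded and each carries two hydrogens, and a secondary amine with the former H8 on N7. In the amine of the 3-methoxyphenyl member, C6 is a methylene linking the ring to N7. In the amine of the methyl member, C6 is the methylene of an ethyl group on N7.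

Each structure is optimised at B3LYP-D3(BJ)/def2-SVP, and the harmonic frequencies are computed on it at the same level; for either member a barrier is the height above the separated molecules; a gap is called only where it is larger than 1.0 kcal/mol; the level and the medium stay the same throughout: B3LYP-D3(BJ)/def2-SVP, in the gas phase; a free energy here means 298.15 K and an ideal gas at 1 atm for every molecule; from two separated molecules a barrier in free energy also counts the free motion that is lost when the two move as one at the saddle point, which the electronic energy leaves out.

For the 3-methoxyphenyl member the barrier in electronic energy is 7.4 kcal/mol, for the methyl member it is 5.2 kcal/mol: the two lie 2.2 kcal/mol apart, and the methyl member has the lower barrier.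

In free energy the barrier is 16.5 kcal/mol for the 3-methoxyphenyl member and 14.9 kcal/mol for the methyl member; between the two lies a gap of 1.6 kcal/mol, the methyl member being the lower.

With the change of the kind of energy the 3-methoxyphenyl member's barrier moves by +9.1 kcal/mol and the methyl member's by +9.7 kcal/mol: the gap (the methyl member's barrier less the 3-methoxyphenyl member's) goes from -2.2 kcal/mol to -1.6 kcal/mol and so moves by 0.6 kcal/mol.

Taking the counted pairs of the class together, 78 pairs of 80 reactions, the sizes of the moves have these medians: 10.5 kcal/mol for a barrier, 0.6 kcal/mol for a gap; for eight of ten gaps the move is 1.1 kcal/mol or less; of the 46 pairs whose gap is called in electronic energy, the order in free energy is the same in 34, the reverse in none and too close to call in 12; this pair is one of those counted.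

Where a further pair of the class comes in, the gap in free energy is estimated as the gap in electronic energy, plus or minus 1.1 kcal/mol in eight cases of ten; against a gap's 0.6 kcal/mol, a barrier's own median move is 10.5 kcal/mol: twice as much or more; the 1.1 kcal/mol comes from the spread of the gaps' moves and says nothing of the error of the harmonic treatment.

This pair's gap moves by 0.6 kcal/mol, within the allowance of 1.1 kcal/mol; and the order stands: the lower barrier is the methyl member's in electronic energy and in free energy.

How often such an estimate holds was counted on some computed cases of the class; for further cases it may hold less often.

Outside that comparison, on the same geometries, the more reliable ωB97M-V/def2-TZVP gives electronic barriers of 14.5 kcal/mol for the 3-methoxyphenyl member and 12.7 kcal/mol for the methyl member.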